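All four paths begin from the same two structures, the diene `CO/[CH:4]=[CH:5]/[CH:7]=[CH2:1]` and the aldehyde `N#Cc1cccc([CH:8]=[O:9])c1`. In the diene, C1 is the methylene end and C4 is the end that bears the methoxy group. In the aldehyde, C8 and O9 are the two atoms of the carbonyl group, and C8 bears the benzene ring with its cyano group. The two ends of the diene can meet these two atoms in two ways. In the ortho pairing, C4-C8 and C1-O9 form, as in the exo ortho reaction `CO/[CH:4]=[CH:5]/[CH:7]=[CH2:1].N#Cc1cccc([CH:8]=[O:9])c1>>CO[C@@H:4]1[CH:5]=[CH:7][CH2:1][O:9][C@H:8]1c1cccc(C#N)c1`. In the meta pairing, C1-C8 and C4-O9 form, as in the endo meta reaction `CO/[CH:4]=[CH:5]/[CH:7]=[CH2:1].N#Cc1cccc([CH:8]=[O:9])c1>>CO[C@@H:4]1[CH:5]=[CH:7][CH2:1][C@H:8](c2cccc(C#N)c2)[O:9]1`. Either way the product holds a six-membered ring with one oxygen in it. C5-C7 rises to a double bond, and C4-C5, C7-C1 and C8-O9 each drop to a single bond. The two substituted ring carbons are neighbours in the ortho products, whereas O9 stands between them in the meta products.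

Within each pairing the same bonds form, and the paths go by the names endo and exo. The ortho pairing leads to `CO[C@@H]1C=CCO[C@H]1c1cccc(C#N)c1` on the exo path and `CO[C@@H]1C=CCO[C@@H]1c1cccc(C#N)c1` on the endo path. The meta pairing leads to `CO[C@@H]1C=CC[C@H](c2cccc(C#N)c2)O1` on the endo path and `CO[C@H]1C=CC[C@H](c2cccc(C#N)c2)O1` on the exo path. Three questions are open. How far have the new bonds come at each transition state? How high is each barrier? Where do the four transition states differ?

Each transition state has a ring of six reacting atoms. For the progress of its bonds, by bond order is meant the Wiberg bond order in the IAO basis, at B3LYP-D3(BJ)/def2-SVP. Take the ortho pairing. The exo saddle point shows 2.19 Å for C4-C8 and 1.84 Å for C1-O9 at the transition state of the exo ortho path, and the two forming bonds have made 46% of their change in bond order on average. Its endo counterpart shows 2.23 Å for C4-C8 and 1.81 Å for C1-O9 at the transition state of the endo ortho path, and the two forming bonds have made 46% of their change in bond order on average. In the meta pairing, the optimised endo structure has 2.00 Å for C1-C8 and 2.11 Å for C4-O9 at the transition state of the endo meta path, and the two forming bonds have made 39% of their change in bond order on average. The exo structure there has 2.01 Å for C1-C8 and 2.07 Å for C4-O9 at the transition state of the exo meta path, and the two forming bonds have made 41% of their change in bond order on average.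

Now the barriers. Here the level is ωB97M-V/def2-TZVP//B3LYP-D3(BJ)/def2-SVP in the gas phase, energies are told in electronic energy and a barrier is measured from the separated molecules, save where something else is named. In the calculation, in rising order of the barrier in electronic energy above the separated molecules at ωB97M-V/def2-TZVP//B3LYP-D3(BJ)/def2-SVP in the gas phase: the endo meta path, 16.3 kcal/mol; the exo meta path, 19.1 kcal/mol; the endo ortho path, 26.6 kcal/mol; the exo ortho path, 28.9 kcal/mol. Within the meta pairing, the barrier in electronic energy above the separated molecules at ωB97M-V/def2-TZVP//B3LYP-D3(BJ)/def2-SVP in the gas phase of the exo meta path lies 2.8 kcal/mol above that of the endo meta path, and the endo meta path is favoured over the exo meta path, of the paths computed. Across the two pairings, the barrier in electronic energy above the separated molecules at ωB97M-V/def2-TZVP//B3LYP-D3(BJ)/def2-SVP in the gas phase of the endo ortho path lies 10.3 kcal/mol above that of the endo meta path, and the barrier in electronic energy above the separated molecules at ωB97M-V/def2-TZVP//B3LYP-D3(BJ)/def2-SVP in the gas phase of the exo ortho path lies 12.6 kcal/mol above that of the endo meta path.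

What sets the transition states apart? Take the balance between the two forming bonds at each saddle point: in rising order of the synchronicity at the transition state: the endo meta path, 0.72, and the exo meta path, 0.75, about the same; the endo ortho path, 0.81; the exo ortho path, 0.87. Where on its path does each transition state stand? The transition state of the endo meta path is early, and the transition state of the exo meta path is central. In the ortho pairing, the transition state of the endo ortho path is central, and the transition state of the exo ortho path is central. Which new bond has come further in the meta pairing? At the transition state of the endo meta path, C1-C8 is further along than C4-O9, and at the transition state of the exo meta path, C1-C8 is further along than C4-O9.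

Now the products. Across the four paths, the calculation has them in rising order of the reaction energy in electronic energy between the separate, relaxed molecules of the two sides at ωB97M-V/def2-TZVP//B3LYP-D3(BJ)/def2-SVP in the gas phase: the exo meta path, -29.6 kcal/mol; the endo meta path, -26.8 kcal/mol; the exo ortho path, -20.9 kcal/mol; the endo ortho path, -18.7 kcal/mol. Does the reaction energy go along with the barrier here?

Among the four paths, in four of the six pairs that differ in both, the lower barrier in electronic energy above the separated molecules at ωB97M-V/def2-TZVP//B3LYP-D3(BJ)/def2-SVP in the gas phase goes with the lower reaction energy between the separate, relaxed molecules of the two sides, in the other two with the higher: the two do not go one way together.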